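`[H]/N=[C:2](\[NH2:3])[CH:6](O)[C:4](C)=[CH2:7]`

C7-H3, N3-H3 and C6-C2 are the bonds to find: which of them has to be made, and which broken? Read them off the reaction as drawn: `[H]/N=[C:2](\[NH2:3])[CH:6](O)[C:4](C)=[CH2:7]>>C[C:4]([CH3:7])=[CH:6]O.N=[C:2]=[NH:3]`. The steps of one class all share one pattern of changing bonds between the same elements; in this step a carbon-hydrogen bond forms, a carbon-carbon bond breaks, a hydrogen-nitrogen bond breaks, a carbon-carbon single bond becomes a double bond, a carbon-nitrogen single bond becomes a double bond and a carbon-carbon double bond becomes a single bond; the members are steps that start from one molecule, taken from two public data sets and computed anew. Membership goes by the changing bonds and by which of them share an atom, not by what else the molecule bears; the largest member has 10 non-hydrogen atoms. Start with the reactant. C2 is its central carbon: it bears an unlabelled nitrogen through a double bond and N3 through a single bond. N3 carries two hydrogens, and H3 is one of them. C2 is also joined to C6, and C6 bears a hydroxyl group, one hydrogen and C4. C4 carries a methyl group and a double bond to C7, a methylene end. What becomes of H3? C7-H3 forms and N3-H3 breaks, and C7 ends up as a second methyl group on C4. What joins the two halves of the reactant? C6-C2, and that bond breaks, so one molecule gives two. On one side, C6-C4 rises to a double bond and C4-C7 drops to a single bond: the product is an enol, with its hydroxyl group on C6. On the other side, C2-N3 rises to a double bond: C2 now bears two double bonds to nitrogen, in a carbodiimide. At the saddle point the reacting atoms form a ring of six atoms: C2, N3, H3, C7, C4 and C6. The two barriers are taken from the minimum at the reactant end of the path; one level serves throughout, B3LYP-D3(BJ)/def2-SVP in the gas phase, for geometries and harmonic frequencies too; in this class one molecule passes through the saddle point. The energy that vibrations keep at absolute zero, the zero-point energy, differs between starting point and saddle point: that difference is added to the electronic barrier. In electronic energy the barrier is 51.1 kcal/mol, with zero-point energy 47.6 kcal/mol: this step's correction comes to -3.5 kcal/mol. Among 44 steps of this class the correction runs from -5.4 kcal/mol to -3.5 kcal/mol in four cases of five, with -4.6 kcal/mol as its median; the step told here lies at the upper end of that range. To estimate a further step of this class, take 4.6 kcal/mol off its electronic barrier and expect to be within 1.1 kcal/mol, as for at least four in five counted steps. Here: 51.1 kcal/mol less 4.6 kcal/mol leaves 46.5 kcal/mol, against 47.6 kcal/mol computed: 1.1 kcal/mol apart, inside the margin.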